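`C[N:2](C)[CH2:1][C@H:8](N)[C:3]#N`

Which bonds among C1, N2, C3 and C8 have to be made and broken in the step `C[N:2](C)[CH2:1][C@H:8](N)[C:3]#N>>N[CH:8]=[CH2:1].C[N:2](C)[C:3]#N`, and what does its barrier come to in two kinds of calculation? The bonds that change in this step: a carbon-nitrogen bond forms, a carbon-carbon bond breaks, a carbon-nitrogen bond breaks and a carbon-carbon single bond becomes a double bond; the members of its class, steps that start from one molecule, drawn from two public data sets and recomputed here, share this pattern. For the class it counts which bonds change and which of them share an atom, nothing else in the molecule; no member has more than 10 non-hydrogen atoms.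

The reactant is a single open-chain nitrile. Its stereocentre C8 carries a hydrogen, a primary amino group, the cyano carbon C3 and the methylene carbon C1. C1 carries two hydrogens and the tertiary amine nitrogen N2, and N2 carries two methyl groups. C3 is bonded to C8 and triply bonded to its nitrile nitrogen. The path N2, C1, C8, C3 runs through three bonds, and the step joins its two ends: N2-C3 forms, C8-C3 breaks, C1-N2 breaks and C8-C1 rises to a double bond. At the saddle point these reacting atoms form a ring of four atoms. One molecule gives two. The first product is ethenamine, whose new double bond joins C8, now bearing the amino group and one hydrogen, to C1, now a terminal methylene. The second is dimethylcyanamide, where the new bond gives N2 the cyano carbon C3 beside its two methyl groups.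

On geometries from B3LYP-D3(BJ)/def2-SVP throughout: electronic energies in the gas phase, with barriers from the minimum at the reactant end of the path. This step's barrier is 70.8 kcal/mol at B3LYP-D3(BJ)/def2-SVP and 77.7 kcal/mol at ωB97M-V/def2-TZVP: it moves by +6.9 kcal/mol. For that change the class's median is +3.8 kcal/mol over 419 steps computed alike; eight of ten lie between +0.7 kcal/mol and +7.7 kcal/mol; this step lies inside that span. The class moves by +3.8 kcal/mol in the median, by less than its allowance; on a single step the median may help or not; the barrier at ωB97M-V/def2-TZVP of a next step computed alike is estimated by its barrier at B3LYP-D3(BJ)/def2-SVP with the class's median added, give or take 3.9 kcal/mol: of the steps counted, eight of ten or more bear that out. Left as it stands, this step's 70.8 kcal/mol at B3LYP-D3(BJ)/def2-SVP lies 6.9 kcal/mol from its barrier at ωB97M-V/def2-TZVP; the sum with the median, 74.6 kcal/mol, is 3.1 kcal/mol off, within the allowance. The 419 steps counted include this step.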